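As drawn, `[H]/N=[C:1](/C)[NH:7][C:5](=O)[OH:4]>>[H]/N=[C:1](/C)[OH:4].O=[C:5]=[NH:7]` starts from a small open chain in which C1 carries a methyl group and a double bond to an imine nitrogen with its hydrogen. What changes in this step is this: a carbon-oxygen bond forms, a carbon-nitrogen bond breaks, a carbon-oxygen bond breaks and a carbon-nitrogen single bond becomes a double bond; the class of this step holds steps that start from one molecule, taken from two public data sets and computed anew, that share one pattern of such changes with it. The class takes in which changing bonds share an atom and leaves out all else in a structure; in size the members go up to 10 non-hydrogen atoms. The reactant is an amidine and a carbamic acid in one molecule. N7 is the second nitrogen of the amidine, carries one hydrogen and joins C1 to C5. C1 has three neighbours: the methyl carbon, the imine nitrogen and N7. C5 has three neighbours as well, all of them heteroatoms: N7, the carbonyl oxygen and the hydroxyl oxygen O4, which carries one hydrogen. The labelled atoms run as a chain of four, C1, N7, C5 and O4, with the two ends unbonded in the reactant. In the step, C1-O4 forms and C5-O4 breaks. N7-C1 breaks as well, and this parts the molecule in two. N7-C5 rises to a double bond. At the saddle point C1, N7, C5 and O4 form a ring of four atoms. One product is an imidic acid, in which C1 now bears the hydroxyl oxygen O4 in the position that N7 held. The other is isocyanic acid, in which C5 now bears two double bonds, one of them to N7.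

B3LYP-D3(BJ)/def2-SVP, gas phase, for energies, geometries and harmonic frequencies alike; in this class one molecule passes through the saddle point, and both barriers count from the minimum at the reactant end of the path. At absolute zero the vibrations still hold energy, the zero-point energy; its change up to the saddle point corrects the electronic barrier. This step's barrier is 68.9 kcal/mol in electronic energy and 65.2 kcal/mol with zero-point energy: a correction of -3.7 kcal/mol. -3.2 kcal/mol is the median correction over 134 of the class's steps, and -4.0 kcal/mol to -2.3 kcal/mol holds four in five of them; the step told here lies inside that range. On a further step of the class take 3.2 kcal/mol off the electronic barrier and keep a margin of 0.9 kcal/mol: that held in at least four of five counted steps. Applied here the rule yields 65.7 kcal/mol, the calculation 65.2 kcal/mol; that leaves 0.5 kcal/mol, which is inside the margin.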